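Bonds to make in `O=c1o[cH:2][cH:7][cH:6][cH:5]1.CO[C:4]#[C:8]C>>CO[C:4]1=[C:8](C)[C@H:5]2C(=O)O[C@@H:2]1[CH:7]=[CH:6]2`: C5-C8 and C2-C4, two new carbon-carbon bonds. Bonds to break, as drawn: none. Every heavy atom of both reactants ends up in the product.

As drawn, from left to right, this step is a Diels-Alder reaction of a 2-pyrone with an alkyne.

The pyrone, `O=c1cccco1`, is a six-membered ring of five carbons and one oxygen, with a carbonyl group on the carbon beside that oxygen. The alkyne, `CC#COC`, has a methoxy group at one end and a methyl group at the other.

Walk round the ring from the ring oxygen: C2, C7, C6, C5, then the carbonyl carbon, which closes back onto the oxygen. C2 bears the ring oxygen and one hydrogen. C5 bears the carbonyl carbon and one hydrogen. C7 and C6 are the two inner carbons, each with one hydrogen, and they gain no new neighbour. On the alkyne, C4 carries the methoxy oxygen and C8 carries the methyl carbon.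

The pairing as drawn puts C4 onto C2 and C8 onto C5. The methoxy-bearing carbon bonds to the carbon that holds the ring oxygen, and the methyl-bearing carbon bonds to the carbon beside the carbonyl group.

Now the bonds inside the ring. Drawn with alternating bonds, the pyrone has double bonds at C2-C7 and C5-C6 and a single bond at C6-C7. In the product, C7-C2 drops to a single bond, C5-C6 drops to a single bond, and C6-C7 rises to a double bond. On the alkyne side, C8-C4 drops to a double bond.

The product, `CO[C:4]1=[C:8](C)[C@@H:5]2[CH:6]=[CH:7][C@H:2]1OC2=O`, is bicyclic. C2 and C5 are its bridgeheads, each still holding its hydrogen, and three bridges of two atoms each run between them. One bridge is C4 and C8, double-bonded, with the methoxy group on C4 and the methyl group on C8. One is C7 and C6, double-bonded, each with its hydrogen. The third is the carbonyl carbon and the ring oxygen, the ester link carried over from the pyrone.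

A bond's progress is the share made of its change in Wiberg bond order from end to end of the path; the energies, electronic, in the gas phase, at B3LYP-D3(BJ)/def2-SVP, count from the complex of the two partners. This step's barrier is 26.9 kcal/mol and its reaction energy -32.9 kcal/mol. The saddle point in numbers: C5-C8 2.50 Å (bond order 0.23) and C2-C4 2.04 Å (bond order 0.40). 33%: so far, on the mean, the two forming bonds have come at the saddle point; over 375 steps of the class, computed alike, the median is 33%, and the middle eight tenths run from 31% to 34%: this step lies at that median. Cut in two at their median reaction energy, -32.2 kcal/mol, these steps part so: the more downhill half has its saddle points at a median of 32%, the other half at 34%: in this class the bonds have come less far at the saddle points of the more downhill steps; this step is of the more downhill half. Three classes computed alike, in the order of their median reaction energies, each with that median and with the median of how far the bonds have come at its saddle points: 54 steps of the kind a [2+2] cycloaddition of a ketene with an alkyne to a cyclobutenone: -40.7 kcal/mol, 36%; this step's own class, 375 steps: -32.2 kcal/mol, 33%; 354 steps of the kind a four-electron ring opening of a 1-azetine: -6.3 kcal/mol, 47%. Eight of ten or more of the steps of this step's class keep within 2 points of its median; allow for as much on a next step of the class; less far the more downhill that next step is.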